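The bonds to be made and broken are named by the labels of the reaction `CC(C)C[C@H:3](C)[C:9](=O)[CH:2]=[N+:8]=[N-:5]>>CC(C)C[C@H:3](C)[CH:2]=[C:9]=O.[N:8]#[N:5]`. As drawn, from left to right, this step is a Wolff rearrangement. One bond forms, C3-C2, and two bonds break, C3-C9 and C2-N8. The reactant is an open-chain diazo ketone. Its carbonyl carbon C9 carries the oxygen and has two carbon neighbours, C3 and C2. C3 is a stereocentre that bears a hydrogen, a methyl group and an isobutyl group, and its fourth bond goes to C9. C2 bears one hydrogen and stands between C9 and the diazo unit. That unit is the chain of C2, N8 and N5, drawn with a double bond from C2 to N8 and a double bond from N8 to N5; N8 carries a formal positive charge and N5 a formal negative charge. The hydrogen, the methyl group and the isobutyl group on C3 stay on that atom, and the hydrogen on C2 and the oxygen on C9 stay on theirs. Two products are drawn. N8 and N5 make up neutral dinitrogen, with N8-N5 drawn as a triple bond. The other product is a ketene: the new C3-C2 bond joins the stereocentre to C2, C9-C2 rises to a double bond, C2 bears C3, a hydrogen and C9, and C9 bears C2 and the oxygen. The drawn sense of the stereocentre at C3 is the same on both sides, with C2 in the place that C9 holds in the reactant. In this class one molecule passes through the saddle point; level, geometries and harmonic frequencies: B3LYP-D3(BJ)/def2-SVP, gas phase; both barriers count from the reactant at its lowest located minimum. Added here is the change in zero-point energy, the energy that a molecule's vibrations keep even at absolute zero. The barrier goes from 42.6 kcal/mol in electronic energy to 39.2 kcal/mol with zero-point energy: by -3.4 kcal/mol. 104 reactions counted for the class: a median correction of -3.6 kcal/mol, four in five between -3.9 kcal/mol and -3.3 kcal/mol. What to try on a further reaction of the class: take off 3.6 kcal/mol, allow a margin of 0.3 kcal/mol; at least four cases in five stayed inside that. For this reaction the median correction gives 39.0 kcal/mol, the computed barrier 39.2 kcal/mol: a gap of 0.2 kcal/mol, inside the margin.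

How often such an estimate holds was counted on some computed cases of the class; for further cases it may hold less often.

On the same geometries the more reliable ωB97M-V/def2-TZVP gives this step an electronic barrier of 32.7 kcal/mol.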